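`CC(=O)[CH:4]=[N+:7]=[N-:2].C1COC([C:3]#[N:8])O1>>CC(=O)[C@H:4]1[N:7]=[N:2][N:8]=[C:3]1C1OCCO1`

`[CH2:4]=[N+:7]=[N-:2].C1COC([C:3]#[N:8])O1>>C1COC([C:3]2=[N:8][N:2]=[N:7][CH2:4]2)O1`

The pair shown is made of two reactions of a single class: from left to right as drawn, a 1,3-dipolar cycloaddition of a diazo compound to a cyano group each time.

One swap separates the two drawings: C4 carries an acetyl group in the acetyl member, where the hydrogen member has a second hydrogen atom. Left-hand side of each: a diazo compound, with C4 double-bonded to N7 and N7 double-bonded to N2, a formal positive charge on N7 and a formal negative charge on N2. Next to it stands a molecule whose cyano group, C3 triple-bonded to N8, sits on a five-membered ring with two oxygen atoms. Right-hand side of each: one molecule with a new ring of five atoms, running C4, N7, N2, N8, C3. Two bonds are new, C4-C3 and N2-N8, and they close that ring. C4-N7 drops to a single bond. C3-N8 is a double bond now, and the formal charges on N7 and N2 are gone. No bonded pair of atoms comes apart completely. The acetyl group sits directly on C4 on both sides, so on an atom whose bonds change: on the diazo carbon at the left, on the ring carbon joined to C3 and N7 at the right.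

The structures of reactants and products were optimised once, in the gas phase, and both media use them; two reaction energies within 1.0 kcal/mol of each other are too close to call; otherwise the more negative one is named as the lower; both reaction energies are defined alike: the difference between the separate, relaxed molecules of the two sides, with the left-hand side subtracted; what is compared throughout is the electronic reaction energy at B3LYP-D3(BJ)/def2-SVP.

In the gas phase the reaction energy of the acetyl member is -10.7 kcal/mol and that of the hydrogen member -14.7 kcal/mol: a difference of 4.0 kcal/mol, and the hydrogen member lies lower.

The acetyl member's reaction energy in a conductor-like polarizable continuum model of acetonitrile amounts to -7.6 kcal/mol, the hydrogen member's to -16.0 kcal/mol; the hydrogen member's reaction energy is the lower of the two, by 8.4 kcal/mol.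

The difference, the hydrogen member's reaction energy less the acetyl member's, is what a formal exchange would cost or give: the hydrogen member's reaction forwards together with the acetyl member's backwards.

The acetyl member's reaction energy shifts by +3.1 kcal/mol between the gas phase and the conductor-like model of acetonitrile; the hydrogen member's shifts by -1.3 kcal/mol: the difference goes from -4.0 kcal/mol to -8.4 kcal/mol, a change of 4.4 kcal/mol.

The count for this class covers 47 pairs built from 39 reactions: a reaction energy shifts by 1.5 kcal/mol in the median, a difference by 1.0 kcal/mol (sizes only); eight in ten differences change by 2.3 kcal/mol at most; a lower member can be named in the gas phase in 38 pairs: in the conductor-like model of acetonitrile the same member is lower in 26, the other in 1, and the call is too close in 11; that count includes this pair.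

In the case of one more pair from this class, estimate the difference in the conductor-like model of acetonitrile by the one in the gas phase; eight times out of ten the two lie within 2.3 kcal/mol; the ranking is kept in 26 of 38 ranked pairs; for a single reaction energy the median shift is 1.5 kcal/mol, above the difference's 1.0 kcal/mol yet under two times that; the accuracy of the continuum model is not what these counts test.

This pair's own difference changes by 4.4 kcal/mol between the two settings, outside the rule's 2.3 kcal/mol; the hydrogen member stays the lower member, in the gas phase and in the conductor-like model of acetonitrile.

How often such an estimate holds was counted on some computed cases of the class; for further cases it may hold less often.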